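In the step `[H]/N=[CH:6]\[C:5](=[C:4](/O)C(=O)O)[NH2:9]>>[H]/N=[CH:6]\[C:4](O)(C(=O)O)[C-:5]=[NH2+:9]`, an amino group sits on C5 and a hydroxyl group on C4, and these two carbons are joined by a double bond. A class means here the same pattern of bonds that form, break or change their order, between the same elements; its members are steps of two public data sets, computed anew. C4 also carries a carboxylic acid group, whose carbon takes no part in the bonds that change. C5 carries, besides the amino nitrogen N9, the carbon C6. C6 is the carbon of an imine: it bears one hydrogen and is doubly bonded to a nitrogen that bears one hydrogen of its own. The reactant is an open chain with no ring, a tetrasubstituted alkene with the amino group and the imine carbon at one end, the hydroxyl and the carboxylic acid group at the other. It has no formal charge on any atom.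

Four bonds change, all among the four labelled atoms C4, C5, C6 and N9. C5-C6 breaks. C4-C6 forms. The imine carbon thus passes from one alkene carbon to its neighbour. C4-C5 drops to a single bond. C5-N9 rises to a double bond. At the saddle point three of the four labelled atoms, C4, C5 and C6, form a ring, and C5-N9 lies outside that ring.

In the product C4 is a saturated carbon bearing four different groups: the hydroxyl group, the carboxylic acid group, the imine carbon C6 and C5. C5 now has two neighbours, C4 and N9, and no hydrogen, and it is drawn with a formal negative charge. N9 has two hydrogens and is drawn with a formal positive charge.

Gas phase, electronic energies, barriers from the minimum at the reactant end of the path; the geometries come from B3LYP-D3(BJ)/def2-SVP. The barrier of this step: 60.7 kcal/mol at M06-2X/def2-TZVP; 60.7 kcal/mol at ωB97M-V/def2-TZVP; the move, 0.0 kcal/mol. Of its class 116 steps are computed alike: for them that move has a median of -0.3 kcal/mol, and eight of ten lie between -1.1 kcal/mol and +0.6 kcal/mol: this step lies inside that span. A small median move, -0.3 kcal/mol: what counts on a next step of this class computed alike is the allowance, 0.9 kcal/mol around the barrier at M06-2X/def2-TZVP with the median added: it held in eight of ten or more of these steps. For this step the sum is 60.4 kcal/mol and the barrier at ωB97M-V/def2-TZVP 60.7 kcal/mol: 0.3 kcal/mol apart, within the allowance; with nothing added the two barriers lie 0.0 kcal/mol apart; this step is itself among the 116 steps counted.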